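In `CC(=O)[N-:3][N+:5](C)=[CH2:9]`, N3 bears an acetyl group and the negative formal charge. It is bonded to N5, which carries the positive formal charge and a methyl group and is joined by a double bond to the methylene carbon C9. C9 and N3 thus stand at the two ends of a chain of three atoms, with N5 in the middle. In `COB(OC)[C:7]#[CH:6]`, the triple bond links C7, which bears a boron atom with two methoxy groups, to C6, which bears one hydrogen atom. The two molecules are drawn as giving `COB(OC)[C:7]1=[CH:6][CH2:9][N:5](C)[N:3]1C(C)=O`. As drawn, from left to right, this step is a 1,3-dipolar cycloaddition of an azomethine imine to an alkyne. The product holds a five-membered ring. Read off the drawing, C9-C6 and N3-C7 are the two bonds that form. C9-N5, drawn double in the reactant, drops to a single bond, and C6-C7, drawn triple, is drawn double in the product. Neither nitrogen carries a formal charge in the product. The acetyl group stays on N3, the methyl group on N5 and the boron atom on C7, so the boron group stands on a ring carbon bonded to the acylated nitrogen. Left open by the drawing are the height of the barrier, the place of the transition state and the order in which the two bonds change.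

The setting, unless another is named: electronic energy, B3LYP-D3(BJ)/def2-SVP, the gas phase, with a barrier measured from the complex of the two partners. By bond order is meant the Wiberg bond order in the IAO basis. The two pairs of atoms to follow are C9 with C6 and N3 with C7. For these pairs, at 1% of the stretch of the path in which the bonds change, the electronic energy at B3LYP-D3(BJ)/def2-SVP in the gas phase is 5.3 kcal/mol above the complex of the two partners, with C9-C6 at 2.60 Å (bond order 0.08), N3-C7 at 2.78 Å (0.04). Where does the transition state lie? The transition state is reached at 27% of the stretch of the path in which the bonds change. Turning again to C9-C6 and N3-C7, at 27% of the stretch of the path in which the bonds change, the electronic energy at B3LYP-D3(BJ)/def2-SVP in the gas phase is 11.3 kcal/mol above the complex of the two partners, with C9-C6 at 2.02 Å (bond order 0.42), N3-C7 at 2.61 Å (0.16). How high is the barrier? The climb comes out as a barrier of 11.3 kcal/mol at B3LYP-D3(BJ)/def2-SVP in the gas phase, in electronic energy, above the complex of the two partners, with a barrier of 15.1 kcal/mol at ωB97M-V/def2-TZVP//B3LYP-D3(BJ)/def2-SVP in the gas phase, in electronic energy, above the complex of the two partners beside it. Which of the two new bonds has come further at the transition state? At the transition state, C9-C6 is further along than N3-C7. How far have the bond changes come there as a whole? Judged by how far the bond changes have come at the transition state, 28% on average (under 40% early, over 60% late), the transition state is early; the per cent of the stretch says where it lies on the way, which is another measure. Do C9-C6 and N3-C7 change together or one after the other? Along the path C9-C6 changes before N3-C7. At what points of the stretch do the two bonds reach the middle of their change? C9-C6 reaches half of its change at 30% of the stretch of the path in which the bonds change, and N3-C7 reaches half of its change at 69% of that stretch. The path runs in one stage. From the point at 27% of the stretch of the path in which the bonds change, the energy has 58.6 kcal/mol yet to fall to the minimum at the product end of the path. The step has a reaction energy of -47.3 kcal/mol at B3LYP-D3(BJ)/def2-SVP in the gas phase, in electronic energy, between the minima at the two ends of the path.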